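`COC(OC)[C@H:7]([CH:9]=[CH2:4])[N+:3](C)(C)[O-:2]>>COC(OC)/[CH:7]=[CH:9]/[CH2:4][O:2][N:3](C)C`

`CC(C)[C@H:7]([CH:9]=[CH2:4])[N+:3](C)(C)[O-:2]>>CC(C)/[CH:7]=[CH:9]/[CH2:4][O:2][N:3](C)C`

Each of the two reactions drawn here, read from left to right, is a [2,3]-Meisenheimer rearrangement of an allylic amine oxide.

In both the dimethoxymethyl member and the isopropyl member, the reactant is a tertiary amine oxide. Its nitrogen, N3, carries a formal positive charge and two methyl groups, and it is bonded to O2, which carries a formal negative charge. N3 is also bonded to the allylic carbon C7, and C7 is joined to a vinyl group made up of C9 and the terminal methylene carbon C4. The reacting atoms therefore form the chain O2, N3, C7, C9, C4. In the same step, the new bond C4-O2 forms and C7-N3 breaks, while C9-C7 rises to a double bond and C4-C9 drops to a single bond. The one group that differs stands on C7, the carbon whose bond to N3 breaks. In the dimethoxymethyl member, C7 bears a carbon with one hydrogen and two methoxy groups; in the isopropyl member, it bears a carbon with one hydrogen and two methyl groups. Each product is an open chain in which O2 links C4 to N3, and neither O2 nor N3 has a formal charge. N3 keeps its two methyl groups, and the trans double bond lies between C7 and C9.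

Gaps of 1.0 kcal/mol or less are left uncalled; all barriers here are electronic energies in the gas phase; the geometries come from B3LYP-D3(BJ)/def2-SVP for both levels; the zero of both barriers is the reactant at its lowest located minimum.

At B3LYP/def2-SVP the calculation gives 9.5 kcal/mol for the dimethoxymethyl member and 10.2 kcal/mol for the isopropyl member; the gap, 0.7 kcal/mol, is too close to call.

At B3LYP-D3(BJ)/def2-SVP, the dimethoxymethyl member has a barrier of 8.9 kcal/mol and the isopropyl member one of 10.8 kcal/mol: the dimethoxymethyl member has the lower barrier, by 1.9 kcal/mol.

The change from B3LYP/def2-SVP to B3LYP-D3(BJ)/def2-SVP moves the dimethoxymethyl member's barrier by -0.6 kcal/mol and the isopropyl member's by +0.6 kcal/mol; taken as the isopropyl member's barrier less the dimethoxymethyl member's, the gap is +0.7 kcal/mol at B3LYP/def2-SVP and +1.9 kcal/mol at B3LYP-D3(BJ)/def2-SVP, a move of 1.2 kcal/mol.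

For the 128 pairs counted in this class, which 81 reactions make up, a single barrier moves by a median of 0.7 kcal/mol, the gap of a pair by a median of 0.4 kcal/mol, signs left aside; eight of ten gaps stay within 0.6 kcal/mol; of the 71 pairs with a called gap at B3LYP/def2-SVP the order is the same at B3LYP-D3(BJ)/def2-SVP for 57, the other way round for none and too close to call for 14; the class's count takes in this pair too.

If a further pair of this class is in question, the gap at B3LYP-D3(BJ)/def2-SVP is estimated as the gap at B3LYP/def2-SVP, plus or minus 0.6 kcal/mol in eight cases of ten; a barrier by itself moves by 0.7 kcal/mol in the median, more than a gap (0.4 kcal/mol) but less than twice as far; none of these numbers says how accurate either level is.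

The gap of this pair moves by 1.2 kcal/mol, which lies beyond the 0.6 kcal/mol that covers eight cases of ten; too close to call at B3LYP/def2-SVP, the pair's order is called at B3LYP-D3(BJ)/def2-SVP: the dimethoxymethyl member has the lower barrier.

How often such an estimate holds was counted on some computed cases of the class; for further cases it may hold less often.

On the same geometries the more reliable ωB97M-V/def2-TZVP gives barriers of 19.9 kcal/mol for the dimethoxymethyl member and 20.1 kcal/mol for the isopropyl member. By those values the two barriers are too close to rank.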